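`[CH:2]#[N+:5][CH2-:8].FC(F)C[C:6]#[CH:3]>>FC(F)C[C:6]1=[CH:3][CH:2]=[N:5][CH2:8]1`

`c1ccc([C:2]#[N+:5][CH2-:8])cc1.FC(F)C[C:6]#[CH:3]>>FC(F)C[C:6]1=[CH:3][C:2](c2ccccc2)=[N:5][CH2:8]1`

One class holds both reactions shown: taken from left to right as drawn, either one is a 1,3-dipolar cycloaddition of a nitrile ylide to an alkyne.

One group separates the two reactions: the substituent on C2, a hydrogen atom in the hydrogen member and a phenyl ring in the phenyl member. The left-hand side of each reaction holds two molecules. One is the nitrile ylide, a chain of C2, N5 and C8 with a carbon-nitrogen triple bond, a formal positive charge on N5 and a formal negative charge on the methylene end C8. The other, common to both members, is a terminal alkyne: C3 carries a hydrogen atom and C6 carries a difluoroethyl chain. The right-hand side of each reaction holds one molecule, a five-membered ring of C2, C3, C6, C8 and N5 that bears no formal charges. Two bonds stand there that the left-hand side lacks: C2-C3 forms between the substituted ylide carbon and the terminal alkyne carbon, and C8-C6 forms between the methylene end and the carbon bearing the chain. No bond is gone as drawn. The carbon-nitrogen triple bond of the ylide is a double bond in the ring, and C3-C6, triple on the left-hand side, is a double bond on the right-hand side. The changed group sits directly on C2 on both sides, on an atom whose bonds change, and in the ring C2 stands between C3 and N5.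

Lower means more negative or less positive, and a lower member is named only where the two differ by more than 1.0 kcal/mol; both reaction energies are defined alike: the difference between the separate, relaxed molecules of the two sides, with the left-hand side subtracted; the four reaction energies are electronic energies, computed at B3LYP-D3(BJ)/def2-SVP; structures are not part of the comparison: reactants and products are the gas-phase ones in both media. For the reaction energy in the gas phase the calculation returns -94.0 kcal/mol for the hydrogen member and -95.1 kcal/mol for the phenyl member; the two differ by 1.1 kcal/mol, with the phenyl member the lower. The hydrogen member has a reaction energy of -92.8 kcal/mol in a conductor-like polarizable continuum model of acetonitrile, the phenyl member one of -94.2 kcal/mol; the two differ by 1.4 kcal/mol, with the phenyl member the lower. Subtracting the hydrogen member's reaction energy from the phenyl member's gives the energy of a formal exchange: the phenyl member's reaction forwards, the hydrogen member's backwards. The step from the gas phase to the conductor-like model of acetonitrile changes the reaction energy of the hydrogen member by +1.2 kcal/mol and that of the phenyl member by +0.9 kcal/mol; the difference reads -1.1 kcal/mol in the gas phase and -1.4 kcal/mol in the conductor-like model of acetonitrile and so changes by 0.3 kcal/mol. For 175 pairs from 187 reactions of the class, the median sizes are 1.0 kcal/mol for the shift of a reaction energy and 0.3 kcal/mol for the change of a difference; in eight pairs out of ten the change stays at 0.6 kcal/mol or less; 99 pairs can be ranked in the gas phase, and in the conductor-like model of acetonitrile the ranking is unchanged in 87, reversed in none and lost, as too close, in 12; that count includes this pair. Looking ahead to the next pair of this class, the difference in the conductor-like model of acetonitrile can be put equal to the one in the gas phase, a rule that is off by 0.6 kcal/mol or less eight times out of ten; the ranking is kept in 87 of 99 ranked pairs; single reaction energies are shifted at least twice as much, 1.0 kcal/mol against 0.3 kcal/mol in the median; whether the continuum model is right in itself, these counts do not say. This pair's own difference changes by 0.3 kcal/mol between the two settings, within the rule's 0.6 kcal/mol; the phenyl member stays the lower member, in the gas phase and in the conductor-like model of acetonitrile.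

How often such an estimate holds was counted on some computed cases of the class; for further cases it may hold less often.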